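Question: how high is the barrier of the step `C[N+:1](=[CH2:8])[N-:9]C(=O)C(F)(F)F.CC/[CH:5]=[CH:2]/C>>CC[C@@H:5]1[CH2:8][N:1](C)[N:9](C(=O)C(F)(F)F)[C@H:2]1C`, and what does that number depend on?

The answer starts from the groups on the reacting atoms. In the dipole `C[N+:1](=[CH2:8])[N-:9]C(=O)C(F)(F)F`, N1 bears a methyl group and is double-bonded to the methylene carbon C8, while N9 carries the negative charge and a trifluoroacetyl group. In the alkene `CC/[CH:5]=[CH:2]/C`, C5 bears an ethyl group and C2 a methyl group. C8-C5 forms and N9-C2 forms, C8-N1 drops to a single bond and C5-C2 drops to a single bond. The product `CC[C@@H]1CN(C)N(C(=O)C(F)(F)F)[C@H]1C` holds a five-membered ring of two nitrogens and three carbons. As drawn, from left to right, this step is a 1,3-dipolar cycloaddition of an azomethine imine to an alkene.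

The forecaster reasoned that the trifluoroacetyl group would draw the negative charge of N9 into the carbonyl and leave that nitrogen less nucleophilic. The forecaster judged that an alkene with only alkyl groups on C5 and C2 would be a sluggish partner. Both points should push the barrier up. For the reaction energy, the forecaster expected a gain from exchanging two pi bonds for two sigma bonds. It reasoned that the lost stabilisation of the acylated dipole and the cost of the new ring would temper that gain.

The height of the climb can now be stated. Unless something else is named, an energy here is an electronic energy at ωB97M-V/def2-TZVP on geometries from B3LYP-D3(BJ)/def2-SVP in the gas phase and a barrier is counted from the separated molecules. This step's numbers are for its endo transition state, which lies above the exo one. The calculation gives a 12.6 kcal/mol barrier in electronic energy above the separated molecules at ωB97M-V/def2-TZVP//B3LYP-D3(BJ)/def2-SVP in the gas phase. The blind forecast of 24.0 kcal/mol for the barrier in electronic energy above the separated molecules at ωB97M-V/def2-TZVP//B3LYP-D3(BJ)/def2-SVP in the gas phase lies 11.4 kcal/mol over the calculated value.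

The complex of the two partners is a starting point of its own, and from it the path shows a 13.5 kcal/mol barrier in electronic energy above the complex of the two partners at ωB97M-V/def2-TZVP//B3LYP-D3(BJ)/def2-SVP in the gas phase. The gap between the two zeros comes next. Counted from the complex of the two partners the barrier in electronic energy at B3LYP-D3(BJ)/def2-SVP in the gas phase is 3.1 kcal/mol higher than counted from the separated molecules. Keep basis-set superposition in mind: with a double-zeta basis, partners that sit close use each other's basis functions, so the complex and the saddle point both come out a few kcal/mol too low relative to the separated molecules.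

The next variable is the level, with the geometries kept. With the saddle point and the minima on both sides kept as optimised at B3LYP-D3(BJ)/def2-SVP, the barrier in electronic energy above the separated molecules in the gas phase comes to 5.8 kcal/mol at B3LYP-D3(BJ)/def2-SVP, 9.0 kcal/mol at M06-2X/6-31G(d), 13.7 kcal/mol at M06-2X/def2-TZVP, 10.9 kcal/mol at ωB97X-D/6-311+G(d,p) and 12.6 kcal/mol at ωB97M-V/def2-TZVP. Against the level of the geometries, in electronic energy in the gas phase, the change from B3LYP-D3(BJ)/def2-SVP to M06-2X/6-31G(d)//B3LYP-D3(BJ)/def2-SVP raises the barrier, counted from the separated molecules, by 3.2 kcal/mol. In the same comparison, in electronic energy in the gas phase, the change from B3LYP-D3(BJ)/def2-SVP to M06-2X/def2-TZVP//B3LYP-D3(BJ)/def2-SVP raises the barrier, counted from the separated molecules, by 7.9 kcal/mol, and in electronic energy in the gas phase, the change from B3LYP-D3(BJ)/def2-SVP to ωB97X-D/6-311+G(d,p)//B3LYP-D3(BJ)/def2-SVP raises the barrier, counted from the separated molecules, by 5.1 kcal/mol.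

The medium comes last among the variables. Going from the gas phase to a conductor-like polarizable continuum model of acetonitrile at B3LYP-D3(BJ)/def2-SVP, in electronic energy, raises the barrier, counted from the separated molecules, by 2.3 kcal/mol, and going from the gas phase to the SMD (solvation model based on density) continuum model of acetonitrile at B3LYP-D3(BJ)/def2-SVP, in electronic energy, raises the barrier, counted from the separated molecules, by 2.3 kcal/mol. A second solvent gets the same two treatments: going from the gas phase to a conductor-like polarizable continuum model of toluene at B3LYP-D3(BJ)/def2-SVP, in electronic energy, raises the barrier, counted from the separated molecules, by 1.3 kcal/mol, and going from the gas phase to the SMD (solvation model based on density) continuum model of toluene at B3LYP-D3(BJ)/def2-SVP, in electronic energy, raises the barrier, counted from the separated molecules, by 1.4 kcal/mol.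

There remains the place where the step leads. The path ends with a -41.5 kcal/mol reaction energy in electronic energy between the minima at the two ends of the path at ωB97M-V/def2-TZVP//B3LYP-D3(BJ)/def2-SVP in the gas phase. The overall step has a -48.3 kcal/mol reaction energy in electronic energy between the separate, relaxed molecules of the two sides at ωB97M-V/def2-TZVP//B3LYP-D3(BJ)/def2-SVP in the gas phase. The blind forecast of -26.0 kcal/mol for the reaction energy in electronic energy between the separate, relaxed molecules of the two sides at ωB97M-V/def2-TZVP//B3LYP-D3(BJ)/def2-SVP in the gas phase lies 22.3 kcal/mol over the calculated value.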